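Read from the drawn structures, the case pairs a diazo compound, `CN(C)C(=O)[CH:4]=[N+:6]=[N-:9]`, with an alkene, `NC(=O)[CH:2]=[CH2:8]`. In the diazo partner, C4 carries one hydrogen and the carbonyl carbon of a dimethylamide group; it is joined to N6, which bears the formal positive charge, and N6 is joined to the terminal N9, which bears the formal negative charge. In the alkene, C2 carries the carbonyl carbon of a primary amide group, while C8 is an unsubstituted methylene end. Each partner thus has an amide carbonyl next to one of its reacting carbons.

The product is `CN(C)C(=O)[C@@H:4]1[N:6]=[N:9][CH2:8][C@@H:2]1C(N)=O`. Its ring holds C4, N6, N9, C8 and C2, so two new bonds are needed to close it: C4-C2 forms between the two amide-bearing carbons, and N9-C8 forms between the terminal nitrogen and the methylene end. Within the old skeletons, C4-N6 drops to a single bond and C2-C8 drops to a single bond. The two amide groups end up on neighbouring ring carbons, and the formal charges of the diazo unit are gone.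

The drawings leave several things open. Does the path pass through one stage or through an intermediate? Where along the bond changes does the transition state lie? How far has each of the two new bonds come at that point? And how high is the barrier?

Two conventions are needed for the numbers: the bond orders are of Wiberg's kind, in the IAO basis, and unless something else is named, an energy here is an electronic energy at B3LYP-D3(BJ)/def2-SVP in the gas phase, and a barrier is counted from the complex of the two partners. On the shape of the profile, the path runs in one stage.

The place to start is the reactant end of the path, with attention to the two gaps that have to close between the partners. In the calculation, 3% into the stretch of the path in which the bonds change, the electronic energy at B3LYP-D3(BJ)/def2-SVP in the gas phase stands at 6.4 kcal/mol above the complex of the two partners; C4-C2 is 2.74 Å long (bond order 0.05), N9-C8 is 2.56 Å long (0.06).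

The next thing to look at is the top of the profile, again through the same two contacts, where the reacting atoms form a ring of five atoms. As to its position, the transition state comes at 46% of the stretch of the path in which the bonds change. At that point, 46% into the stretch of the path in which the bonds change, the electronic energy at B3LYP-D3(BJ)/def2-SVP in the gas phase stands at 17.3 kcal/mol above the complex of the two partners; C4-C2 is 2.28 Å long (bond order 0.32), N9-C8 is 2.11 Å long (0.39). By the computed bond orders, judged by how far the bond changes have come, the transition state is early.

How do the two new bonds compare there? The computed answer is that at the transition state, N9-C8 and C4-C2 are about equally far along. Their midpoints come beyond the top: N9-C8 is half changed at 54% of the stretch of the path in which the bonds change, and C4-C2 is half changed at 57% of that stretch.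

What remains is the height of the climb. The path itself has a barrier of 17.3 kcal/mol in electronic energy above the complex of the two partners at B3LYP-D3(BJ)/def2-SVP in the gas phase. A single-point evaluation on the same geometries yields a barrier of 20.2 kcal/mol in electronic energy above the complex of the two partners at ωB97M-V/def2-TZVP//B3LYP-D3(BJ)/def2-SVP in the gas phase.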